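Read from the structures as drawn, the reacting atoms stand in this setting: `COc1ccc(C[S@@+:1](c2ccc(C(=O)[O-])nc2)[O-:2])cc1.C[CH2:7][Br:8]>>COc1ccc(C[S@@+:1](c2ccc(C(=O)[O-])nc2)[O:2][CH2:7]C)cc1.[Br-:8]`. O2 carries a negative formal charge and is bonded to S1, which carries a positive one. S1 also bears two carbon substituents: a methylene group linked to a benzene ring with a methoxy group, and a pyridine ring with a carboxylate group. In the bromoethane, C7 is a methylene carbon that bears a methyl group and Br8. On the product side, O2 is bonded to both S1 and C7, and Br8 stands alone as bromide.

Two changes are drawn: O2-C7 forms and C7-Br8 breaks. In kind, the step is a displacement of halide from an alkyl halide by an anion.

This discussion concerns one step and one set of structures, the reactants, the saddle point and the products, placed side by side. Several matters are open from the drawing alone. How long are the two reacting bonds at the saddle point, and how far has each changed there? What is the angle at C7 between O2 and Br8? What is the state of S1-O2, a bond drawn single on both sides? Which partner gives up electrons? And how high does the barrier lie?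

The saddle point in the calculation shows lengths of 1.90 Å for O2-C7 and 2.66 Å for C7-Br8 in the transition structure. Those values stand beside a C7-Br8 distance of 1.97 Å at the reactant end of the path and O2-C7 measuring 1.47 Å at the end of the path. Lengths are one measure of a bond; bond orders are another, and charges describe the partners. GFN2-xTB provided charges and Wiberg bond orders. The transition state has an O2-C7 bond order of 0.39 in the transition structure and a C7-Br8 bond order of 0.42. For the bond between the sulfur and the reacting oxygen, the same structure gives an S1-O2 bond order of 1.52. Around C7, the computed geometry has an angle O2-C7-Br8 of 164° in the transition structure. As for which partner gives electrons, the substrate has given up charge at the saddle point, and the bromoethane has taken up charge at the saddle point.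

The remaining question is the height of the step. One convention covers the energy: barriers count from the complex of the two partners, as gas-phase free energy (low modes after Grimme, 1 atm and 298 K), unless noted. The geometries and energies were obtained with the neural network potential OrbMol v2. For the step as drawn, the computation shows a 29.5 kcal/mol barrier. The path started from a single initial conformer. The potential was fitted to ωB97M-V/def2-TZVPD.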